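Start with what is drawn. The reactant `[CH2:2]=[CH:13][CH2:8][O:6][c:3]1[cH:11][cH:4][cH:10][cH:5][c:7]1CO` is a benzene ring carrying an allyloxy group on C3 and a hydroxymethyl group on the neighbouring carbon, C7. The ether oxygen O6 is tied to the allyl methylene C8, which leads through C13 to the terminal methylene C2. In the product `[CH2:8]=[CH:13][CH2:2][C@:7]1(CO)[CH:5]=[CH:10][CH:4]=[CH:11][C:3]1=[O:6]` the allyl chain sits on C7, attached through C2, and C7 still carries its hydroxymethyl group, so it has four carbon neighbours. Reading the two drawings against each other: C7-C2 forms, O6-C8 breaks, C3-O6 rises to a double bond, C8-C13 rises to a double bond and C13-C2 drops to a single bond. The six atoms O6, C3, C7, C2, C13 and C8 make up the ring at the transition state, and its shape here is a boat. The other ring bonds rearrange into a dienone outside that ring.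

What would one expect from the structures alone? The forecaster reasoned that the migration ends on a carbon already bearing a substituent, so the product should keep none of the stabilisation of the benzene ring. It reasoned that this cost, with the boat arrangement on top, should push the barrier above what an ordinary allyl aryl ether shift would need. The forecaster thought the carbon-oxygen bond of the ether weak and the oxygen a good internal leaving group, while the new bond would have to be made to a reluctant ring carbon. It expected the cleavage at oxygen to run before the closure at carbon. The forecaster pictured both changes inside a single event with one saddle point. With a stabilised reactant and a product expected to lie above it, the forecaster judged that the saddle point should sit about midway.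

Now the path itself. Two conventions come first: energies are given in electronic energy at B3LYP-D3(BJ)/def2-SVP in the gas phase, unless something else is named, and a barrier is counted from the minimum at the reactant end of the path; and charges are IAO charges and bond orders are Wiberg bond orders in the IAO basis.

Look at the two ends of the allyl chain near the reactant end, C8 on oxygen and C2 facing C7: 3% into the stretch of the path in which the bonds change, the electronic energy at B3LYP-D3(BJ)/def2-SVP in the gas phase stands at 15.6 kcal/mol above the minimum at the reactant end of the path; C7-C2 is 2.80 Å long (bond order 0.02), O6-C8 is 1.54 Å long (0.84). The next thing to watch is the top of the climb. There the calculation finds a barrier of 34.2 kcal/mol in electronic energy above the minimum at the reactant end of the path at B3LYP-D3(BJ)/def2-SVP in the gas phase. A single-point energy on the same geometry yields a barrier of 43.0 kcal/mol in electronic energy above the minimum at the reactant end of the path at ωB97M-V/def2-TZVP//B3LYP-D3(BJ)/def2-SVP in the gas phase. On the height of the climb, the blind forecast of 35.0 kcal/mol for the barrier in electronic energy above the minimum at the reactant end of the path at B3LYP-D3(BJ)/def2-SVP in the gas phase lies 0.8 kcal/mol over the calculated value and counts as a hit.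

Where along the bond changes does that top sit? The blind forecast that the transition state would be central holds: judged by how far the bond changes have come, the transition state is central. As for the sequence of the two sigma bonds, the forecast that O6-C8 would change before C7-C2 along the path holds: along the path C7-C2 lags behind O6-C8. Concerning the number of stages, the forecast that the path would run in one stage holds: the path has a single stage.

What remains is the product end, and the things to look at there are the distance from C2 to C7 and the distance from C8 to the oxygen: 99% into the stretch of the path in which the bonds change, the electronic energy at B3LYP-D3(BJ)/def2-SVP in the gas phase stands at 20.3 kcal/mol above the minimum at the reactant end of the path; C7-C2 is 1.69 Å long (bond order 0.84), O6-C8 is 2.72 Å long (0.01).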